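`O=[C:3]1[O:7][CH2:9][C@@H:6]1c1ccoc1>>O=[C:3]=[CH:6]c1ccoc1.[O:7]=[CH2:9]`

`O=[C:3]1[O:7][CH2:9][C@H:6]1c1ccccn1>>O=[C:3]=[CH:6]c1ccccn1.[O:7]=[CH2:9]`

The two reactions shown share their class: either one, taken from left to right as drawn, is a [2+2] cycloreversion of a beta-lactone to a ketene and a carbonyl compound.

One group is swapped between the two structures: C6 bears a 3-furyl ring in the 3-furyl member and a 2-pyridyl ring in the 2-pyridyl member. Left-hand side of each reaction: one molecule, a lactone with a four-membered ring. Round that ring the atoms run C3, O7, C9, C6 and back to C3, with a carbonyl oxygen on C3 outside the ring. Right-hand side: two molecules, a ketene and formaldehyde. The ketene holds C6, C3 and the carbonyl oxygen; formaldehyde holds O7 and C9. Gone on the right: C6-C9 and O7-C3 both break. New on the right: C6-C3 rises to a double bond, and C9-O7 rises to a double bond. Both members share these bond changes. The swapped group sits directly on C6, an atom whose bonds change, on both sides: on a ring carbon of the lactone at left, on the terminal ketene carbon at right. Each group joins C6 through one of its own ring carbons. In the 2-pyridyl member, the ring nitrogen is bonded to that carbon; in the 3-furyl member, one carbon stands between that carbon and the ring oxygen.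

Lower means further towards the negative; at 1.0 kcal/mol or less apart, two reaction energies are too close to call; right-hand side less left-hand side, taken between the separate, relaxed molecules of the two sides: that is either member's reaction energy; the structures of reactants and products were optimised once, at B3LYP-D3(BJ)/def2-SVP, and their harmonic frequencies come from that level too; the level B3LYP-D3(BJ)/def2-SVP and the gas phase are common to the four reaction energies; free energy is meant at 298.15 K, with each molecule as an ideal gas at 1 atm; two product molecules have more free motion than the one reactant had, and only the free energy counts that gain of entropy.

The 3-furyl member's reaction energy in electronic energy amounts to 34.5 kcal/mol, the 2-pyridyl member's to 32.2 kcal/mol, so that the 2-pyridyl member lies 2.3 kcal/mol lower.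

For the reaction energy in free energy the calculation returns 17.2 kcal/mol for the 3-furyl member and 15.3 kcal/mol for the 2-pyridyl member: the 2-pyridyl member is lower in reaction energy by 1.9 kcal/mol.

The difference, the 2-pyridyl member's reaction energy less the 3-furyl member's, is itself a reaction energy: that of a formal exchange, the 2-pyridyl member's reaction run forwards and the 3-furyl member's run backwards.

On going from electronic energy to free energy the reaction energy of the 3-furyl member shifts by -17.3 kcal/mol, the one of the 2-pyridyl member by -16.9 kcal/mol; the difference reads -2.3 kcal/mol in electronic energy and -1.9 kcal/mol in free energy and so changes by 0.4 kcal/mol.

Within the class (170 counted pairs from 138 reactions), a reaction energy shifts by 17.6 kcal/mol in the median, a difference by 0.6 kcal/mol (sizes only); eight in ten differences change by 1.1 kcal/mol at most; ranking is possible in electronic energy for 136 pairs: in free energy the ranking comes out the same in 124, opposite in none, too close to call in 12; this pair is one of the pairs counted for the class.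

Given a further pair from this class, take the difference in free energy to be its value in electronic energy: within 1.1 kcal/mol of that value eight times out of ten; in 124 of the 136 ranked pairs the lower member stays the same; one reaction energy alone shifts by 17.6 kcal/mol in the median, at least double the 0.6 kcal/mol of a difference; agreement between the two settings is counted; the accuracy of the harmonic treatment is a separate matter.

Carried over unchanged, this pair's difference would be off by 0.4 kcal/mol, within the 1.1 kcal/mol allowed; in electronic energy as in free energy, the lower reaction energy belongs to the 2-pyridyl member.

How often such an estimate holds was counted on some computed cases of the class; for further cases it may hold less often.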